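Bonds to make, read off `[N-:5]=[N+:8]=[O:7].CCO[CH:2]=[C:4](C)C>>CCO[C@H:2]1[O:7][N:8]=[N:5][C:4]1(C)C`: O7-C2 and N5-C4. The oxygen end of the nitrous oxide, O7, goes onto C2, the carbon that carries the ethoxy group, and the terminal nitrogen N5 goes onto C4, the carbon with the two methyl groups. C2-C4 drops to a single bond, and O7-N8 drops to a single bond too. N8 stays bonded to both O7 and N5 on both sides of the arrow. The drawn product holds a ring of five atoms: C2, O7, N8, N5 and C4.

The step drawn here, read from left to right, is a 1,3-dipolar cycloaddition of nitrous oxide to an alkene.

Note for later: the saddle point and the minima on both sides were optimised at B3LYP-D3(BJ)/def2-SVP, and that is the geometry's own level. Each other level here is a single point on those same structures. At the saddle point the reacting atoms form a ring of five atoms. What do I want to pin down? How high is the barrier of this one saddle point at each level? How far does the number sit from the value at the geometry's own level? And what does the reaction energy come to at each of them?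

Convention for these notes: unless something else is named, an energy here is an electronic energy at B3LYP-D3(BJ)/def2-SVP in the gas phase and a barrier is counted from the separated molecules.

Shifts first, level by level, in the order the names suggest. For the opening single point, with B3LYP-D3(BJ)/def2-SVP as the reference, B3LYP/6-31G(d)//B3LYP-D3(BJ)/def2-SVP gives a barrier, counted from the separated molecules, that is 3.9 kcal/mol higher, in electronic energy in the gas phase. On the next level, with the same basis set, with B3LYP-D3(BJ)/def2-SVP as the reference, B3LYP-D3(BJ)/6-31G(d)//B3LYP-D3(BJ)/def2-SVP gives a barrier, counted from the separated molecules, that is 1.8 kcal/mol lower, in electronic energy in the gas phase. Then comes a pair of levels that share a functional, and for the first of the pair, with B3LYP-D3(BJ)/def2-SVP as the reference, M06-2X/6-311+G(d,p)//B3LYP-D3(BJ)/def2-SVP gives a barrier, counted from the separated molecules, that is 4.4 kcal/mol higher, in electronic energy in the gas phase. For the second of that pair, with B3LYP-D3(BJ)/def2-SVP as the reference, M06-2X/def2-TZVP//B3LYP-D3(BJ)/def2-SVP gives a barrier, counted from the separated molecules, that is 9.0 kcal/mol higher, in electronic energy in the gas phase. The closing level brings its own functional, and here with B3LYP-D3(BJ)/def2-SVP as the reference, PBE0-D3(BJ)/def2-TZVP//B3LYP-D3(BJ)/def2-SVP gives a barrier, counted from the separated molecules, that is 3.7 kcal/mol higher, in electronic energy in the gas phase.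

Now the heights themselves, in the same order, starting from the geometry's own level. In the calculation, the barrier in electronic energy above the separated molecules in the gas phase, always with the saddle point and the minima on both sides as optimised at B3LYP-D3(BJ)/def2-SVP, comes to 19.8 kcal/mol at B3LYP-D3(BJ)/def2-SVP, 23.7 kcal/mol at B3LYP/6-31G(d), 18.0 kcal/mol at B3LYP-D3(BJ)/6-31G(d), 24.2 kcal/mol at M06-2X/6-311+G(d,p), 28.8 kcal/mol at M06-2X/def2-TZVP and 23.5 kcal/mol at PBE0-D3(BJ)/def2-TZVP.

Last question: how do the two sides of the arrow stand against each other? The calculation arrives at a reaction energy of -12.9 kcal/mol between the separate, relaxed molecules of the two sides, in electronic energy at B3LYP-D3(BJ)/def2-SVP in the gas phase. The opening single point has a reaction energy of -11.8 kcal/mol between the separate, relaxed molecules of the two sides, in electronic energy at B3LYP/6-31G(d)//B3LYP-D3(BJ)/def2-SVP in the gas phase. The next level, on the same basis set, comes to a reaction energy of -17.0 kcal/mol between the separate, relaxed molecules of the two sides, in electronic energy at B3LYP-D3(BJ)/6-31G(d)//B3LYP-D3(BJ)/def2-SVP in the gas phase. The first of the pair shows a reaction energy of -20.1 kcal/mol between the separate, relaxed molecules of the two sides, in electronic energy at M06-2X/6-311+G(d,p)//B3LYP-D3(BJ)/def2-SVP in the gas phase. The second of the pair shows a reaction energy of -15.6 kcal/mol between the separate, relaxed molecules of the two sides, in electronic energy at M06-2X/def2-TZVP//B3LYP-D3(BJ)/def2-SVP in the gas phase. Closing these notes, the remaining level has a reaction energy of -14.6 kcal/mol between the separate, relaxed molecules of the two sides, in electronic energy at PBE0-D3(BJ)/def2-TZVP//B3LYP-D3(BJ)/def2-SVP in the gas phase.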